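`Fc1cc(ccc1-c1cc[n:7][c:2]2c1cc[n+:8]([O-:4])[c:6]2-[c:3]1[c:1]([F:5])ccc[c:10]1[F:9])F`

The core here is a pair of fused pyridine rings, with N7 in one ring and N8 in the other, and C2 is one of the two carbons they share. Two fluorinated benzene rings hang off that core by single bonds, one from C6 and one from a carbon of the ring holding N7. N8 also carries O4, and C6 sits between N8 and C2. The molecule, then:

`Fc1cc(ccc1-c1cc[n:7][c:2]2c1cc[n+:8]([O-:4])[c:6]2-[c:3]1[c:1]([F:5])ccc[c:10]1[F:9])F`

No bond forms or breaks: this is a turn about the bond between two aromatic rings, through the plane. The ring that turns is the one holding C3, tied to the core through C6-C3, while the other benzene ring sits well away from the moving part and just rides along. A neural network potential named OrbMol v2 produced geometries and energies.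

Now look at what flanks the axis. Of the four atoms beside the axis, C1 bears a fluorine, C10 bears a fluorine, N8 bears an N-oxide oxygen and C2 belongs to a fused ring. Picture the turning ring swinging through the plane of the core, with each side of it sweeping past a neighbour. In the flat form N8 lines up with C10, and C2 with C1. One ring is symmetric about the axis in the drawing, so a turn in the opposite sense brings equivalent atoms together; it was not computed.

What the drawing leaves open goes on my list of questions. How far out of the core's plane does the ring sit at rest, and how far does it get from there on the way over? Does the axis bond stretch, and does the angle at C6 open up? Which atoms get pushed together on each edge? How tall is the barrier, and do the two ends come out level?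

Shape first. At the top the twist about C6-C3 comes to 5°; it is about 65° at the outset and about 65° at the finish. The torsion N8-C6-C3-C1 measures -177° at the top. C6-C3 is 1.47 Å at the outset, 1.48 Å at the top and 1.47 Å at the finish. The angle C2-C6-C3 is 122° at the outset, 125° at the top and 122° at the finish. Then the two edges, taken one at a time. On the edge where N8 faces C10, the closest contact at the top is O4···F9 at 2.35 Å. On the edge where C2 faces C1, the closest contact at the top is N7···F5 at 2.43 Å. The potential stands in for ωB97M-V in def2-TZVPD.

Energies next, all from the same calculation as the shapes above. Counting starts at the starting form, with gas-phase electronic energy. The way over runs through a saddle point 32.9 kcal/mol above the start. The path began from a single starting conformer. Last line of the notes, comparing the two ends of the path: the end minus the start comes to 0.1 kcal/mol, and the two count as level.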